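In `C[N+:2](=[CH2:6])[CH2-:1].C[C:4]#[CH:7]>>C[N:2]1[CH2:6][CH:7]=[C:4](C)[CH2:1]1` the bonds to be made are C6-C7 and C1-C4, and the bonds that give up order are C6-N2, drawn double in the ylide, and C7-C4, drawn triple in the alkyne. As drawn, from left to right, this step is a 1,3-dipolar cycloaddition of an azomethine ylide to an alkyne.

The first partner, `C[N+:2](=[CH2:6])[CH2-:1]`, is built around N2. This nitrogen carries a methyl group and two carbon neighbours, C6 and C1, and it bears the formal positive charge. C6 is joined to N2 by the double bond, and C1 is joined to N2 by a single bond and bears the formal negative charge. Each of these two carbons is a methylene end: it holds two hydrogens, and N2 is its only heavy neighbour. The second partner, `C[C:4]#[CH:7]`, has its triple bond between C4 and C7. C4 carries a methyl group, whereas C7 is the terminal carbon and holds one hydrogen. The two partners therefore meet end to end: C6 of the double-bonded methylene end joins the hydrogen-bearing C7, and C1 of the charged methylene end joins the methyl-bearing C4.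

The product, `C[N:2]1[CH2:6][CH:7]=[C:4](C)[CH2:1]1`, follows directly from these connections. C6-C7 forms, C1-C4 forms, and a ring closes through N2, C6, C7, C4 and C1, which makes five ring atoms in the drawn product. C6-N2 drops to a single bond. C7-C4 stands as a double bond in the product, inside the ring, and it keeps the methyl group on C4 and the hydrogen on C7. N2-C1 is drawn as a single bond on both sides of the arrow. N2 ends up as a neutral ring nitrogen that still carries its methyl group, and the product bears no formal charges. Both new bonds belong to one drawn step, and no bond is drawn as broken outright. At the saddle point the reacting atoms form a ring of five atoms, with the two partners held by the pair of forming bonds.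

At B3LYP-D3(BJ)/def2-SVP in the gas phase: electronic energies, counted from the complex of the two partners; a bond's progress is the share made of its change in Wiberg bond order between the path's two ends. The barrier comes to 3.6 kcal/mol, the reaction energy to -80.5 kcal/mol. At the saddle point C6-C7 measures 2.51 Å (bond order 0.21) and C1-C4 measures 2.52 Å (bond order 0.20). At the saddle point the two forming bonds have come 19% of their way on the mean; its class, 123 steps computed alike, has a median of 21%, with eight of ten from 15% to 23%: this step lies inside that span. Cut in two at their median reaction energy, -67.2 kcal/mol, these steps part so: the more downhill half has its saddle points at a median of 19%, the other half at 22%: in this class the bonds have come less far at the saddle points of the more downhill steps; this step is of the more downhill half. Beside two other classes computed alike, from the most downhill on, each with its median reaction energy and the median of how far the bonds have come at its saddle points: this step's own class, 123 steps: -67.2 kcal/mol, 21%; 37 steps of the kind a transfer of two hydrogens from formic acid to an imine, drawn as one step: -17.3 kcal/mol, 50%; 73 steps of the kind a 1,5-shift of an acyl group between the two oxygens of an enol ester of a 1,3-dicarbonyl compound: +0.3 kcal/mol, 50%. Within 6 points of the median of this step's class: there lie eight of ten or more of its steps, and so much a next step of the class has to allow for; less far the more downhill that next step is.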